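`[H]/N=[C:2](N)\[N+:7](=C(/C)N)[O-:5]`

Question: how does the amidine carbon C2 in `[H]/N=[C:2](N)\[N+:7](=C(/C)N)[O-:5]` come to sit on oxygen in `[H]/N=[C:2](/N)[O:5]/[N:7]=C(/C)N`, what does the saddle point look like, and how high is the barrier?

Begin with the drawn structures. In the reactant N7 bears a formal positive charge and has three neighbours: the oxide oxygen O5, which bears the formal negative charge, the carbon of an acetamidine unit, to which N7 is doubly bonded and which carries a methyl group and an amino group, and C2. C2 itself carries an imino nitrogen, drawn with a double bond, and an amino group. In the product both formal charges are gone. O5 stands between C2 and N7, and N7 keeps its double bond to the acetamidine carbon. Two bonds change: C2-N7 breaks, and C2-O5 forms. The nitrogen-oxygen bond is drawn on both sides, so C2, N7 and O5 make up a ring of three atoms at the transition state.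

What would one expect from the structures alone? The forecaster reasoned that the two nitrogen substituents on C2 could give electron density to that carbon. It reasoned that C2 could therefore bear positive character as it leaves N7, with the remaining fragment as the negative partner. The forecaster pictured a polarised saddle point, something like a tight ion pair inside one molecule. It therefore expected the breaking bond to be well stretched while the new bond would have formed to a smaller degree. On the barrier, the forecaster argued that a three-membered arrangement should give poor orbital overlap and that the carbon should be costly to detach from a cationic nitrogen. It thought that the amidine substitution would ease this cost compared with an alkyl group as the migrating partner.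

Now the geometry. For the saddle point the calculation gives C2-N7 at 1.66 Å and C2-O5 at 1.74 Å at the transition state. On the breaking bond: the forecast of 1.90 Å for C2-N7 came out 0.24 Å too long. On the forming bond: the forecast of 2.00 Å for C2-O5 came out 0.26 Å too long.

How far has each bond changed there? A word on the scheme is needed: charges are IAO charges and bond orders are Wiberg bond orders in the IAO basis, at B3LYP-D3(BJ)/def2-SVP on the data set's geometries. The calculation gives a C2-N7 bond order of 0.55 at the transition state and a C2-O5 bond order of 0.43. On how far each has come: C2-N7 stands at 40% of its change in bond order, and C2-O5 stands at 42% of its change in bond order. On the two changing bonds: the blind forecast that C2-N7 would be further along than C2-O5 at the transition state does not hold: at the transition state, C2-O5 and C2-N7 are about equally far along. On the position of the saddle point between the two sides: this is a central transition state.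

How is the charge spread over the three-membered ring? The calculation finds a charge of 0.45 e on C2 at the transition state, a charge of -0.50 e on O5 and a charge of -0.08 e on N7.

Only the energies remain, and they need a convention: unless something else is named, an energy here is an electronic energy at B3LYP-D3/TZVP in the gas phase, and a barrier is counted from the reactant as the data set optimised it on its own. The energies are the RGD1 data set's own, at B3LYP-D3/TZVP; the set assigned the saddle point to this reaction with a trained classifier and reports no path followed from it at a DFT level; bond orders and charges are ours, at B3LYP-D3(BJ)/def2-SVP on the data set's geometries. The data set lists this step in the opposite direction: the side told here as the reactant is the one that it lists as the product, and the barrier told here is counted from the data set's own energies of the saddle point and of that side. For the shift of C2 from nitrogen to oxygen the calculation gives a barrier in electronic energy at B3LYP-D3/TZVP in the gas phase (above the reactant as the data set optimised it on its own) that comes to 42.6 kcal/mol. On the height of the barrier: the blind forecast of 30.0 kcal/mol for the barrier in electronic energy at B3LYP-D3/TZVP in the gas phase (above the reactant as the data set optimised it on its own) came out 12.6 kcal/mol too low. Comparing the two sides, the calculation gives a reaction energy of -12.5 kcal/mol in electronic energy at B3LYP-D3/TZVP in the gas phase (between the molecules of the two sides, each as the data set optimised it on its own). For the way back the calculation gives a 55.1 kcal/mol reverse barrier in electronic energy at B3LYP-D3/TZVP in the gas phase (above the product as the data set optimised it on its own).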